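In `C[C:4]1=[C:2](C)C[O:7][C:3](=O)O1>>C[C:4]1([C:2]2(C)C[O:7]2)O[C:3]1=O` the bonds to be made are C3-C4 and C2-O7, and the bond to be broken is C3-O7. A carbon-carbon bond forms, a carbon-oxygen bond forms, a carbon-oxygen bond breaks and a carbon-carbon double bond becomes a single bond: this pattern the step shares with the other members of its class, steps that start from one molecule, all from a public data set, all recomputed alike. For the class it counts which bonds change and which of them share an atom, nothing else in the molecule; no member has more than 10 non-hydrogen atoms. The reactant is a six-membered cyclic carbonate. Its ring runs from the carbonyl carbon C3 through O7 to a methylene group, on to C2, across the double bond to C4, and through an unlabelled ring oxygen back to C3. C2 and C4 each carry one methyl group, and C4 also bears the unlabelled ring oxygen. C3 bears the carbonyl oxygen and has O7 and the unlabelled ring oxygen as its other two neighbours. At the saddle point the reacting atoms C3, O7, C2 and C4 form a ring of four atoms. C4-C2 drops to a single bond. The product has two new three-membered rings, linked by C4-C2: one holds C2, O7 and the methylene carbon, the other C3, C4 and the unlabelled oxygen. C4 now bears its methyl group, that oxygen, C3 and C2, and C2 bears its methyl group, the methylene carbon, O7 and C4. Gas phase, electronic energies, barriers from the minimum at the reactant end of the path; the geometries come from B3LYP-D3(BJ)/def2-SVP. 96.6 kcal/mol at M06-2X/def2-TZVP, 92.3 kcal/mol at ωB97M-V/def2-TZVP: this step's barrier moves by -4.3 kcal/mol between the two. The 125 steps of its class computed alike show -2.7 kcal/mol in the median for that change, eight of ten between -3.8 kcal/mol and -1.8 kcal/mol: this step lies under the lower end of that span. For a next step of this class computed alike: add the class's median to the barrier at M06-2X/def2-TZVP and allow for 1.1 kcal/mol: in eight of ten or more of these steps the sum lay that near the barrier at ωB97M-V/def2-TZVP. With nothing added this step's barriers at M06-2X/def2-TZVP and at ωB97M-V/def2-TZVP lie 4.3 kcal/mol apart; the class's median added gives a sum of 93.9 kcal/mol, 1.6 kcal/mol away: outside the allowance. This step belongs to the 125 steps counted.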